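In the reactant `CC(C)O/[CH:9]=[CH:1]/[O:3][CH2:6][CH:2]=[CH2:8]` an isopropoxy group sits on C9, one end of the C9-C1 double bond. The other end, C1, carries the oxygen O3, and O3 is joined to the methylene carbon C6 of an allyl group. That allyl group runs through C2 to the terminal methylene carbon C8. Six atoms thus lie in an unbroken chain, with a double bond at each end and the O3-C6 single bond in the middle. The product `CC(C)O[C@H:9]([CH2:8][CH:2]=[CH2:6])[CH:1]=[O:3]` shows what becomes of this chain. C9-C8 forms and O3-C6 breaks. C1-O3 rises to a double bond, the carbonyl of an aldehyde, and C6-C2 rises to a double bond, the new terminal alkene. C9-C1 drops to a single bond, and C2-C8 drops to a single bond. C9 ends as a stereocentre that bears the isopropoxy group, the formyl group, the allyl group and one hydrogen. At the saddle point the reacting atoms form a ring of six atoms in a boat shape. The saddle point and the minima on both sides were optimised at B3LYP-D3(BJ)/def2-SVP; each further level is a single point on those geometries. How high is the barrier of this step, what is the reaction energy, and how does each number differ between these levels? One convention comes before any energy: unless something else is named, an energy here is an electronic energy at B3LYP-D3(BJ)/def2-SVP in the gas phase, and a barrier is counted from the reactant at its lowest located minimum. The optimisation level yields a barrier of 27.0 kcal/mol in electronic energy above the reactant at its lowest located minimum at B3LYP-D3(BJ)/def2-SVP in the gas phase. Across the step stands a -17.3 kcal/mol reaction energy in electronic energy between the separate, relaxed molecules of the two sides at B3LYP-D3(BJ)/def2-SVP in the gas phase. The next level keeps the basis set and takes another functional, and the calculation finds a barrier of 30.8 kcal/mol in electronic energy above the reactant at its lowest located minimum at PBE0-D3(BJ)/def2-SVP//B3LYP-D3(BJ)/def2-SVP in the gas phase. As for the shift, set against B3LYP-D3(BJ)/def2-SVP, PBE0-D3(BJ)/def2-SVP//B3LYP-D3(BJ)/def2-SVP raises the barrier, counted from the reactant at its lowest located minimum, by 3.8 kcal/mol, both in electronic energy in the gas phase. For the two sides of the step this level has a -17.9 kcal/mol reaction energy in electronic energy between the separate, relaxed molecules of the two sides at PBE0-D3(BJ)/def2-SVP//B3LYP-D3(BJ)/def2-SVP in the gas phase. A third level with the same basis set comes out with a barrier of 35.2 kcal/mol in electronic energy above the reactant at its lowest located minimum at ωB97X-D/def2-SVP//B3LYP-D3(BJ)/def2-SVP in the gas phase. Here set against B3LYP-D3(BJ)/def2-SVP, ωB97X-D/def2-SVP//B3LYP-D3(BJ)/def2-SVP raises the barrier, counted from the reactant at its lowest located minimum, by 8.1 kcal/mol, both in electronic energy in the gas phase. Its single points on reactant and product lead to a -19.0 kcal/mol reaction energy in electronic energy between the separate, relaxed molecules of the two sides at ωB97X-D/def2-SVP//B3LYP-D3(BJ)/def2-SVP in the gas phase. The fourth level differs in functional and in basis set, and its result is a barrier of 34.5 kcal/mol in electronic energy above the reactant at its lowest located minimum at ωB97M-V/def2-TZVP//B3LYP-D3(BJ)/def2-SVP in the gas phase. The energy between reactant and product is then a -19.6 kcal/mol reaction energy in electronic energy between the separate, relaxed molecules of the two sides at ωB97M-V/def2-TZVP//B3LYP-D3(BJ)/def2-SVP in the gas phase. For the barrier, set against B3LYP-D3(BJ)/def2-SVP, ωB97M-V/def2-TZVP//B3LYP-D3(BJ)/def2-SVP raises the barrier, counted from the reactant at its lowest located minimum, by 7.4 kcal/mol, both in electronic energy in the gas phase.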